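Start with the bonds that have to change, and read them by their atom labels from this scheme: `COC(=O)[CH:1]=[N+:5]=[N-:2].C[C:3](C1CC1)=[S:4]>>COC(=O)[C@H:1]1[N:5]=[N:2][C@@:3](C)(C2CC2)[S:4]1`. The step drawn here, read from left to right, is a 1,3-dipolar cycloaddition of a diazo compound to a thiocarbonyl group.

Two bonds have to be made, C1-S4 and N2-C3. C1-N5 drops to a single bond, and S4-C3 drops to a single bond. N5-N2 is drawn as a double bond on both sides of the arrow.

The molecule on the left is methyl diazoacetate. C1 is its diazo carbon: it bears one hydrogen and the methyl ester group, and a double bond ties it to N5. N5 is the middle atom of the diazo unit and carries the formal plus charge, while N2 is the end atom and carries the formal minus charge. The other molecule is a thioketone. Its carbon C3 bears a methyl group and a cyclopropyl group, and a double bond ties C3 to the sulfur S4. The three-membered ring of the cyclopropyl group is the same on both sides of the arrow. The two ends of the chain C1, N5, N2 each meet one atom of the thiocarbonyl group: C1 meets S4, and N2 meets C3.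

At the saddle point the reacting atoms form a ring of five atoms, and the ester carbonyl group is s-cis to the C1-N5 bond.

The product holds a new five-membered ring, closed through C1, N5, N2, C3 and S4, and its formal charges are gone. C1 now bears its hydrogen and ester group beside N5 and S4, C3 its methyl and cyclopropyl groups beside N2 and S4, and each is drawn as a stereocentre.

Both barriers are electronic energies in the gas phase, counted from the separated molecules, on geometries from B3LYP-D3(BJ)/def2-SVP. This step's barrier is 6.9 kcal/mol at B3LYP-D3(BJ)/def2-SVP and 10.9 kcal/mol at B3LYP-D3(BJ)/def2-TZVP: it moves by +4.0 kcal/mol. For that change the class's median is +3.1 kcal/mol over 34 steps computed alike; eight of ten lie between +2.2 kcal/mol and +4.0 kcal/mol; this step lies at the upper edge of that span. A next step of this class computed alike: its barrier at B3LYP-D3(BJ)/def2-SVP plus the class's median, give or take 0.9 kcal/mol, is what to expect at B3LYP-D3(BJ)/def2-TZVP: it held in eight of ten or more of these steps. For this step too the sum came within the allowance: 10.0 kcal/mol, 0.9 kcal/mol from its barrier at B3LYP-D3(BJ)/def2-TZVP; with nothing added the two barriers lie 4.0 kcal/mol apart; this step is itself among the 34 steps counted.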